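`COC(=O)[C:9]1=[C:6](c2ccco2)[CH2:1][N:8]=[N:3][CH2:2]1`

A: Start with the ring as drawn. C9 carries the ester group, bonded through its carbonyl carbon, and C6 carries the furyl ring. These two carbons share the ring's double bond. C1 is a methylene next to C6, and C2 is a methylene next to C9. Each methylene is bonded to one ring nitrogen: C1 to N8 and C2 to N3. N3 and N8 are joined by a double bond. The ring as drawn has six members.

B: So the two halves of the ring differ?

A: Yes. One half holds C9 and C2 on the ester side, and the other holds C6 and C1 on the furyl side. Written with its labels, the step is `COC(=O)[C:9]1=[C:6](c2ccco2)[CH2:1][N:8]=[N:3][CH2:2]1>>COC(=O)[C:9]([C:6](c1ccco1)=[CH2:1])=[CH2:2].[N:8]#[N:3]`.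

As drawn, from left to right, this step is a retro-Diels-Alder loss of dinitrogen from a 3,6-dihydropyridazine to a diene.

B: Which bonds have to change?

A: C1-N8 and C2-N3 break. C1-C6 and C9-C2 each rise to a double bond. C6-C9 drops to a single bond, and N3-N8 rises to a triple bond.

B: What would one expect from these structures alone?

A: The forecaster reasoned that the tightening nitrogen-nitrogen bond would pay for part of the cost of stretching the two carbon-nitrogen bonds. It expected the ester group and the furyl ring to stabilise the diene as it emerged. The forecaster inferred a figure for the barrier from these two features.

B: And would the two carbon-nitrogen bonds go at once?

A: The forecaster argued that the ester group should be the stronger polarising group, and that C2-N3 should lengthen earlier than C1-N8. The forecaster pictured the transition state as central. It expected a single concerted stage with no hidden intermediate.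

B: Then on to the numbers. What conventions apply?

A: Unless something else is named, an energy here is an electronic energy at B3LYP-D3(BJ)/def2-SVP in the gas phase, and a barrier is counted from the minimum at the reactant end of the path. Bond orders are Wiberg bond orders in the IAO basis and charges are IAO charges.

B: Now follow the path. What is there to look at in the molecule?

A: The two ring bonds to nitrogen, C1-N8 and C2-N3, each by its length and its bond order.

B: Where do they stand at a point near the reactant end?

A: In the calculation, 2% into the stretch of the path in which the bonds change, the electronic energy at B3LYP-D3(BJ)/def2-SVP in the gas phase stands at 2.9 kcal/mol above the minimum at the reactant end of the path; C1-N8 is 1.60 Å long (bond order 0.87), C2-N3 is 1.53 Å long (0.91).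

B: Now the top of the climb. How high is it?

A: The top of the climb shows a barrier in electronic energy above the minimum at the reactant end of the path at B3LYP-D3(BJ)/def2-SVP in the gas phase that comes to 10.5 kcal/mol. Alongside it stands a barrier in electronic energy above the minimum at the reactant end of the path at ωB97M-V/def2-TZVP//B3LYP-D3(BJ)/def2-SVP in the gas phase that comes to 12.6 kcal/mol. The blind forecast of 34.0 kcal/mol for the barrier in electronic energy above the minimum at the reactant end of the path at B3LYP-D3(BJ)/def2-SVP in the gas phase lies 23.5 kcal/mol over the calculated value.

B: Where along the path does that top lie?

A: The transition state comes at 30% of the stretch of the path in which the bonds change. Regarding its place, the blind forecast that the transition state would be central holds: judged by how far the bond changes have come, the transition state is central.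

B: Do the two bonds change together or one after the other?

A: On the computed path, C1-N8 reaches half of its change at 33% of the stretch of the path in which the bonds change, and C2-N3 reaches half of its change at 39% of that stretch. On the sequence, the blind forecast that C2-N3 would change before C1-N8 along the path has the numbers leaning against it: they put C1-N8 ahead, though not by enough on every measure for a firm call.

B: How many stages does the path have?

A: The forecast that the path would run in one stage holds: the path has a single stage.

B: Take the same two bonds past the top. What do they look like there?

A: Past the top, 50% into the stretch of the path in which the bonds change, the electronic energy at B3LYP-D3(BJ)/def2-SVP in the gas phase stands at 4.9 kcal/mol above the minimum at the reactant end of the path; C1-N8 is 2.12 Å long (bond order 0.27), C2-N3 is 1.97 Å long (0.33). At 50% of that stretch the path is not yet at its end: the energy there lies 36.4 kcal/mol above the minimum at the product end of the path. The step shows a -31.5 kcal/mol reaction energy in electronic energy between the minima at the two ends of the path at B3LYP-D3(BJ)/def2-SVP in the gas phase. For steps of this kind the more reliable ωB97M-V/def2-TZVP puts the reaction energy about 5 kcal/mol lower than B3LYP-D3(BJ)/def2-SVP does, which would make it about -36 kcal/mol for this step.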